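Look at the groups around the reacting atoms in `CO[C:8]([O:9][CH2:1][C:6](C1CC1)=[CH2:2])=[S:5]>>CO[C:8](=[O:9])[S:5][CH2:2][C:6](C1CC1)=[CH2:1]`. C8 carries a methoxy group, the doubly bonded sulfur S5 and the singly bonded oxygen O9. O9 is bonded to the methylene carbon C1, and C1 is bonded to C6. C6 bears a cyclopropyl ring and, by a double bond, the terminal methylene carbon C2. As drawn, from left to right, this step is a concerted [3,3] rearrangement of an O-allylic thiono compound to the S-allylic thiolo compound. Which bonds must change, then? S5-C2 forms, and O9-C1 breaks: you now find the sulfur on C2, and the oxygen has parted from its methylene carbon. What happens at C8? S5-C8 drops to a single bond and C8-O9 rises to a double bond. You now have a carbonyl carbon that carries the methoxy group and S5. And at C6? C6-C2 drops to a single bond and C1-C6 rises to a double bond. C1 is now the terminal methylene carbon. What do the reacting atoms form at the saddle point? S5, C8, O9, C1, C6 and C2 form a ring of six atoms there, a chair. Geometries from B3LYP-D3(BJ)/def2-SVP; on them electronic energies in the gas phase, barriers from the reactant at its lowest located minimum. From M06-2X/def2-TZVP to ωB97M-V/def2-TZVP this step's barrier goes from 33.5 kcal/mol to 32.4 kcal/mol: by -1.1 kcal/mol. In its class, 201 steps computed alike, the same change comes to -1.1 kcal/mol in the median and to between -1.5 kcal/mol and -0.6 kcal/mol in eight of ten: this step lies inside that span. For a next step of this class computed alike, add the class's median to its barrier at M06-2X/def2-TZVP and allow 0.5 kcal/mol either way for the barrier at ωB97M-V/def2-TZVP: it held in eight of ten or more of these steps. Left as it stands, this step's 33.5 kcal/mol at M06-2X/def2-TZVP lies 1.1 kcal/mol from its barrier at ωB97M-V/def2-TZVP; once the median is added the distance is 0.0 kcal/mol (the sum: 32.4 kcal/mol): within the allowance. This step does not belong to the 201 steps counted.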